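How far does the barrier of this step differ from one level of theory to another?

Let us begin with the ring of atoms in which the bonds change, and the drawn reaction lets you find it: `CC[C:3](C)=[N+:5]=[N-:2].c1ccc(C[C:4]#[CH:9])nc1>>CC[C@@:3]1(C)[N:5]=[N:2][C:4](Cc2ccccn2)=[CH:9]1`. On the left, C3 carries a methyl and an ethyl group and is double-bonded to N5, which bears the positive charge, while N2 at the end of the chain bears the negative charge. In the partner, C4 and C9 share a triple bond; C9 carries a hydrogen, and C4 carries a methylene group linked to the pyridine ring. On the right, C3 is joined to C9 and N2 to C4, so two bonds form and a ring closes through C3, N5, N2, C4 and C9. C3-N5 drops to a single bond, and C4 and C9 share a double bond in the product. At the saddle point these reacting atoms form a ring of five atoms. The step drawn here, read from left to right, is a 1,3-dipolar cycloaddition of a diazo compound to an alkyne.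

The saddle point and the minima on both sides were optimised at B3LYP-D3(BJ)/def2-SVP in the gas phase, and every other level is a single point on those geometries. How high is the barrier at the geometry's own level, what does each other level give, and how large is each shift?

Unless something else is named, barriers are counted from the separated molecules and given in electronic energy, in the gas phase, at B3LYP-D3(BJ)/def2-SVP. The calculation starts us off with an 8.6 kcal/mol barrier in electronic energy above the separated molecules at B3LYP-D3(BJ)/def2-SVP in the gas phase. Beside it stands a 15.8 kcal/mol barrier in electronic energy above the separated molecules at B3LYP/def2-SVP//B3LYP-D3(BJ)/def2-SVP in the gas phase. The next single point gives a 10.3 kcal/mol barrier in electronic energy above the separated molecules at M06-2X/6-31G(d)//B3LYP-D3(BJ)/def2-SVP in the gas phase. After that comes an 11.6 kcal/mol barrier in electronic energy above the separated molecules at ωB97M-V/def2-TZVP//B3LYP-D3(BJ)/def2-SVP in the gas phase. The last of the barriers is a 12.0 kcal/mol barrier in electronic energy above the separated molecules at ωB97X-D/6-311+G(d,p)//B3LYP-D3(BJ)/def2-SVP in the gas phase.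

Now the reaction energies, in the same order. The step as drawn comes with a reaction energy of -58.0 kcal/mol in electronic energy between the separate, relaxed molecules of the two sides at B3LYP-D3(BJ)/def2-SVP in the gas phase. Beside it stands a reaction energy of -49.4 kcal/mol in electronic energy between the separate, relaxed molecules of the two sides at B3LYP/def2-SVP//B3LYP-D3(BJ)/def2-SVP in the gas phase. Next in line is a reaction energy of -63.1 kcal/mol in electronic energy between the separate, relaxed molecules of the two sides at M06-2X/6-31G(d)//B3LYP-D3(BJ)/def2-SVP in the gas phase. After that comes a reaction energy of -61.2 kcal/mol in electronic energy between the separate, relaxed molecules of the two sides at ωB97M-V/def2-TZVP//B3LYP-D3(BJ)/def2-SVP in the gas phase. The list closes with a reaction energy of -61.6 kcal/mol in electronic energy between the separate, relaxed molecules of the two sides at ωB97X-D/6-311+G(d,p)//B3LYP-D3(BJ)/def2-SVP in the gas phase.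

That leaves the shifts of the barrier, and the dispersion term has its own entry: at B3LYP-D3(BJ)/def2-SVP, in electronic energy, the D3(BJ) dispersion term lowers the barrier, counted from the separated molecules, by 7.2 kcal/mol. Turning to the other levels, set against B3LYP-D3(BJ)/def2-SVP, M06-2X/6-31G(d)//B3LYP-D3(BJ)/def2-SVP raises the barrier, counted from the separated molecules, by 1.7 kcal/mol; both barriers are in electronic energy in the gas phase. Taking the next one, set against B3LYP-D3(BJ)/def2-SVP, ωB97M-V/def2-TZVP//B3LYP-D3(BJ)/def2-SVP raises the barrier, counted from the separated molecules, by 3.0 kcal/mol; both barriers are in electronic energy in the gas phase. And for the remaining level, set against B3LYP-D3(BJ)/def2-SVP, ωB97X-D/6-311+G(d,p)//B3LYP-D3(BJ)/def2-SVP raises the barrier, counted from the separated molecules, by 3.4 kcal/mol; both barriers are in electronic energy in the gas phase.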